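Which bonds change when this molecule loses its nitrogen, and how high is the barrier of that step?

Start with the drawing and with what sits on and next to the reacting atoms: `CN(C)C(=O)C[CH2:7][C:4](=O)[CH:9]=[N+:6]=[N-:3]>>CN(C)C(=O)C[CH2:7][CH:9]=[C:4]=O.[N:6]#[N:3]`.

The step drawn here, read from left to right, is a Wolff rearrangement.

The reactant `CN(C)C(=O)C[CH2:7][C:4](=O)[CH:9]=[N+:6]=[N-:3]` is an open chain with a functional group at each end. At one end stands the dimethylamide group, whose carbonyl carbon is joined through an unlabelled methylene to C7. C7 is also a methylene carbon: it bears two hydrogens and is bonded to that unlabelled methylene and to C4. C4 is a ketone carbon, carrying a doubly bonded oxygen as well as C7 and C9. C9 bears one hydrogen and is the carbon of the diazo group at the other end of the chain. Beyond C9 stand N6, drawn with a formal positive charge, and N3, drawn with a formal negative charge. C9-N6 and N6-N3 are both drawn as double bonds. The formal charges cancel, and the molecule as drawn has no ring.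

Now read across the arrow. Two bonds break, C7-C4 and C9-N6, and one new bond forms, C7-C9. C7 therefore changes its partner from C4 to C9, while keeping its two hydrogens. N6 and N3 leave the chain as `[N:6]#[N:3]`, in which N6-N3 is a triple bond. C4-C9, a single bond as drawn in the reactant, rises to a double bond. The new end of the chain in `CN(C)C(=O)C[CH2:7][CH:9]=[C:4]=O` is a ketene: C9 bears its hydrogen, C7 and a double bond to C4, and C4 bears double bonds to C9 and to its oxygen.

Counted from the reactant at its lowest located minimum; in this class one molecule passes through the saddle point; all at B3LYP-D3(BJ)/def2-SVP in the gas phase, the geometries and harmonic frequencies too.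

The energy that vibrations keep at absolute zero, the zero-point energy, differs between starting point and saddle point: that difference is added.

This reaction's barrier: 43.0 kcal/mol in electronic energy, 39.4 kcal/mol with zero-point energy; the correction is -3.6 kcal/mol.

In the 104 reactions counted for this class the median correction is -3.6 kcal/mol, four in five from -3.9 kcal/mol to -3.3 kcal/mol.

Taking 3.6 kcal/mol off the electronic barrier of each of these reactions gave the one with zero-point energy to within 0.3 kcal/mol in at least four cases in five: the margin to keep.

43.0 kcal/mol less 3.6 kcal/mol leaves 39.4 kcal/mol; computed: 39.4 kcal/mol; the gap, 0.0 kcal/mol, lies inside the margin. B3LYP-D3(BJ)/def2-SVP puts this step's electronic barrier too high: on the same geometries ωB97M-V/def2-TZVP gives 32.9 kcal/mol.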